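The fork here opens from one pair of starting structures. `CC/[CH:3]=[N+:5](/C)[CH2-:8]` offers three atoms in a row: C3, which bears the ethyl group and is drawn double to N5; N5, with a methyl group and a positive charge; and C8, a methylene end with a negative charge. `CS[C:6]#[CH:4]` offers a triple bond between C4 and C6, with the methylthio group on C6 and a hydrogen on C4. Each end of the three-atom row can meet either end of the triple bond, and that gives two paths from one pair of molecules.

The substituted carbon at unsubstituted carbon path is drawn as `CC/[CH:3]=[N+:5](/C)[CH2-:8].CS[C:6]#[CH:4]>>CC[C@@H:3]1[N:5](C)[CH2:8][C:6](SC)=[CH:4]1`: its new bonds are C3-C4 and C8-C6. The substituted carbon at substituted carbon path is drawn as `CC/[CH:3]=[N+:5](/C)[CH2-:8].CS[C:6]#[CH:4]>>CC[C@@H:3]1[N:5](C)[CH2:8][CH:4]=[C:6]1SC`: its new bonds are C3-C6 and C8-C4. On either path two bonds form, C3-N5 drops to a single bond, and C4-C6 is drawn double in the product. Either product holds a five-membered ring of C3, N5, C8, C4 and C6. The two rings differ in the place of the methylthio group: in `CC[C@H:3]1[CH:4]=[C:6](SC)[CH2:8][N:5]1C` the carbon that bears it is bonded to C8, and in `CC[C@H:3]1[C:6](SC)=[CH:4][CH2:8][N:5]1C` it is bonded to C3.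

Three questions stand open. How far has each new bond come at its transition state? How high is each barrier, and how far apart do the two lie? And what do the two transition states show when set side by side?

One convention comes in here: by bond order is meant the Wiberg bond order in the IAO basis, by charge the IAO charge, at B3LYP-D3(BJ)/def2-SVP. On both paths the reacting atoms form a ring of five atoms at the transition state. Start with the pairing that joins C3 to C4: C3-C4 has made 16% of its change in bond order at the transition state of the substituted carbon at unsubstituted carbon path, and C8-C6 has made 12% of its change in bond order. The other pairing joins C3 to C6: C3-C6 has made 12% of its change in bond order at the transition state of the substituted carbon at substituted carbon path, and C8-C4 has made 17% of its change in bond order. How do C8-C4 and C3-C6 stand against each other? At the transition state of the substituted carbon at substituted carbon path, C8-C4 and C3-C6 are about equally far along. And where do these saddle points lie along the way from the starting structures to the products? The transition state is early in both paths.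

For the energies, barriers are counted from the separated molecules; unless something else is named they are given in electronic energy, in the gas phase, at ωB97M-V/def2-TZVP//B3LYP-D3(BJ)/def2-SVP. How high are the two barriers, then? The barrier in electronic energy above the separated molecules at ωB97M-V/def2-TZVP//B3LYP-D3(BJ)/def2-SVP in the gas phase on the substituted carbon at unsubstituted carbon path, -1.9 kcal/mol, and that on the substituted carbon at substituted carbon path, -2.5 kcal/mol, are about the same. Set as a gap, the barrier in electronic energy above the separated molecules at ωB97M-V/def2-TZVP//B3LYP-D3(BJ)/def2-SVP in the gas phase of the substituted carbon at substituted carbon path and that of the substituted carbon at unsubstituted carbon path lie 0.6 kcal/mol apart, which counts as about the same. On the choice between them, the substituted carbon at substituted carbon path and the substituted carbon at unsubstituted carbon path lie too close to name a winner.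

What do the atoms of the three-atom row carry at the saddle points? The two paths are about the same in the charge on C3 and the charge on C8, all at the transition state. The carbons of the triple bond come next. For the pairing of C3 with C4, the optimised structure has C4 with a charge of -0.29 e at the transition state of the substituted carbon at unsubstituted carbon path and C6 with a charge of -0.24 e. For the pairing of C3 with C6, the optimised structure has C4 with a charge of -0.28 e at the transition state of the substituted carbon at substituted carbon path and C6 with a charge of -0.25 e.

Turning to the products themselves, the reaction energy in electronic energy between the separate, relaxed molecules of the two sides at ωB97M-V/def2-TZVP//B3LYP-D3(BJ)/def2-SVP in the gas phase on the substituted carbon at substituted carbon path, -89.0 kcal/mol, is lower than that on the substituted carbon at unsubstituted carbon path, -87.5 kcal/mol. One other pair of barriers remains: the barrier in electronic energy above the separated molecules at B3LYP-D3(BJ)/def2-SVP in the gas phase on the substituted carbon at unsubstituted carbon path, -5.2 kcal/mol, and that on the substituted carbon at substituted carbon path, -5.8 kcal/mol, are about the same.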